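The forecaster pictured a cycloaddition as soon as it saw the two structures: one molecule would add its two ends across the triple bond of the other. Partner A is `C/[CH:2]=[S+:7]/[O-:1]`, which bears O1, C2 and S7, and partner B is `[CH:8]#[C:3]C(C)=O`, which bears C3 and C8. In the drawing of partner A, the chain runs from O1 through S7 to C2, and C2 carries a methyl group. In partner B, C3 carries the acetyl group and C8 carries a hydrogen. C2-C3 and O1-C8 are the two bonds that form, and the product ring holds five atoms: O1, S7, C2, C3 and C8. C2-S7 drops to a single bond, and a double bond remains between C3 and C8.

The forecaster expected C2-C3 to be the tighter of the two new bonds at the transition state. It reasoned that the carbon end of partner A should be the softer and more nucleophilic terminus, but was probably mistaken on the second count, since a sulfine like this is usually more nucleophilic at oxygen. On that same premise, it judged the oxygen end to be less nucleophilic, so O1-C8 should stay the longer contact. The forecaster reasoned that the barrier would come from two costs: the triple bond would have to bend and partner A would have to give up its delocalisation. The forecaster concluded that an exothermic ring closure should place the transition state early.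

The geometry of the saddle point is the first thing that the calculation can settle. The optimised structure has C2-C3 measuring 2.43 Å at the transition state. The forecast of 2.20 Å for C2-C3 was 0.23 Å too short. The other new bond appears as O1-C8 measuring 1.89 Å. The forecast of 2.50 Å for O1-C8 was 0.61 Å too long. For comparison, the closed ring at the product end of the path has C2-C3 measuring 1.52 Å at the product end of the path and O1-C8 measuring 1.33 Å.

A length is one measure of a forming bond, and the bond order is another. In what comes next, the charges are IAO charges and the bond orders are of Wiberg's kind, in the IAO basis, at B3LYP-D3(BJ)/def2-SVP. The saddle point holds C2-C3 with a bond order of 0.24 at the transition state and O1-C8 with a bond order of 0.44. Three other bonds belong to the change: C2-S7 with a bond order of 1.42, C3-C8 with a bond order of 2.38 and S7-O1 with a bond order of 1.09. Set against the two ends of the path, C2-C3 stands at 24% of its change in bond order, and O1-C8 stands at 37% of its change in bond order. The two forming bonds have made 30% of their change in bond order on average. On the look of the transition state, the blind forecast that the transition state would be early holds: the transition state is early.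

How much charge passes between the two molecules at this point? Partner A has given up 0.10 e of charge at the transition state, and partner B has taken up 0.10 e of charge at the transition state. Atom by atom, the calculation has O1 with a charge of -0.81 e at the reactant end of the path and O1 with a charge of -0.64 e at the transition state. On the carbon side of that contact it lists C8 with a charge of -0.15 e at the reactant end of the path and C8 with a charge of -0.07 e at the transition state.

What remains is the energy: how much the step releases, and how high the climb is. The level is ωB97M-V/def2-TZVP//B3LYP-D3(BJ)/def2-SVP in the gas phase and the energies are given in enthalpy, unless something else is named; a barrier is counted from the complex of the two partners. For the step as a whole, the calculation gives a -50.4 kcal/mol reaction energy in enthalpy between the minima at the two ends of the path at ωB97M-V/def2-TZVP//B3LYP-D3(BJ)/def2-SVP in the gas phase. The energy of the saddle point can then be split by molecule, with a separate account for each partner and for their contact. The electronic distortion energy of partner A at B3LYP-D3(BJ)/def2-SVP in the gas phase, 9.8 kcal/mol, and that of partner B, 9.0 kcal/mol, are about the same. The 9.8 kcal/mol of electronic energy to distort partner A, the 9.0 kcal/mol of electronic energy to distort partner B and the electronic interaction energy of -14.3 kcal/mol between them add up to the barrier of 4.5 kcal/mol in electronic energy above the separated molecules at B3LYP-D3(BJ)/def2-SVP in the gas phase. The barrier in the convention of this discussion is a barrier in enthalpy above the complex of the two partners at ωB97M-V/def2-TZVP//B3LYP-D3(BJ)/def2-SVP in the gas phase that comes to 21.3 kcal/mol. The blind forecast of 15.0 kcal/mol for the barrier in enthalpy above the complex of the two partners at ωB97M-V/def2-TZVP//B3LYP-D3(BJ)/def2-SVP in the gas phase was 6.3 kcal/mol too low.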